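Start where the two molecules still stand as drawn, every bond as it was. One is `C=[N+]=[N-]`, labelled `[CH2:8]=[N+:1]=[N-:9]`: a methylene carbon C8, then N1 with a formal positive charge, then the end nitrogen N9 with a formal negative charge. The other is `C=C(SC)C(=O)OC`, labelled `COC(=O)[C:6](SC)=[CH2:3]`: an alkene whose inner carbon C6 carries both the methylthio group and the methyl ester group, while its outer carbon C3 is a plain methylene end.

The product is `COC(=O)[C@@]1(SC)CCN=N1`. Its ring has five members, and reading the labels in `COC(=O)[C@:6]1(SC)[N:9]=[N:1][CH2:8][CH2:3]1` tells how it is stitched. C8-C3 forms, joining the two methylene carbons. N9-C6 forms, tying the end nitrogen to the carbon that holds sulfur and the ester group. C3-C6 drops to a single bond, and C8-N1 drops to a single bond. C6 ends up with four different neighbours, so it becomes a stereocentre. At the transition state the reacting atoms form a ring of five atoms, with the ester carbonyl group s-cis to the reacting C3-C6 double bond.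

That leaves the things a drawing cannot tell me. Do the two new bonds close as a pair, or one after the other? Where on the way does the top of the hill lie? How high is it?

Two conventions are needed for what follows. On bonding, the charges are IAO charges and the bond orders are of Wiberg's kind, in the IAO basis. On energies, what follows is electronic energy at B3LYP-D3(BJ)/def2-SVP in the gas phase wherever nothing else is named, with each barrier counted from the complex of the two partners.

Now I walk the path from the reactant side, watching the two gaps that have to close, the carbon-carbon one and the nitrogen-carbon one. In the computed path, 25% into the stretch of the path in which the bonds change, the electronic energy at B3LYP-D3(BJ)/def2-SVP in the gas phase stands at 10.6 kcal/mol above the complex of the two partners; C8-C3 is 2.22 Å long (bond order 0.30), N9-C6 is 2.64 Å long (0.12).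

The next thing to ask is where the summit stands relative to that spot. According to the calculation, the transition state lies at 32% of the stretch of the path in which the bonds change. The height of that summit comes out as a barrier in electronic energy above the complex of the two partners at B3LYP-D3(BJ)/def2-SVP in the gas phase that comes to 11.3 kcal/mol. A second energy on the same geometry yields a barrier in electronic energy above the complex of the two partners at ωB97M-V/def2-TZVP//B3LYP-D3(BJ)/def2-SVP in the gas phase that comes to 13.3 kcal/mol.

What about the sequence of the two ring-closing bonds? As for that, along the path C8-C3 changes before N9-C6. The same question can be put in terms of the midpoints of the two changes. For the carbon-carbon link, C8-C3 reaches half of its change at 36% of the stretch of the path in which the bonds change. For the nitrogen-carbon link, N9-C6 reaches half of its change at 63% of that stretch.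

Is there any resting place between the two closures? Here the path runs in one stage.

What remains is the product end of the path, where the thing to look at is again the pair of new ring bonds, and how the energy now stands against the starting complex. At that end, 98% into the stretch of the path in which the bonds change, the electronic energy at B3LYP-D3(BJ)/def2-SVP in the gas phase stands at 20.1 kcal/mol below the complex of the two partners; C8-C3 is 1.55 Å long (bond order 0.98), N9-C6 is 1.65 Å long (0.85).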